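The forecaster thought of the ring before anything else. The step as drawn is `COC(OC)[C:9]1=[C:6](Cl)[CH2:4][N:2]=[N:7][CH2:1]1>>COC(OC)[C:9]([C:6](Cl)=[CH2:4])=[CH2:1].[N:2]#[N:7]`. The step drawn here, read from left to right, is a retro-Diels-Alder loss of dinitrogen from a 3,6-dihydropyridazine to a diene.

What stands in the reactant? The ring has six atoms: C9, C6, C4, N2, N7 and C1. C9 carries the dimethoxymethyl group and C6 carries the chlorine, and these two carbons share the ring's carbon-carbon double bond. N2 and N7 share a double bond, and each of them holds on to a methylene carbon, N2 to C4 and N7 to C1. On the right of the arrow stand dinitrogen and an open chain, with the chlorine still on C6 and the dimethoxymethyl group still on C9.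

Which bonds have to change? C4-N2 and C1-N7 break. C4-C6 and C9-C1 each rise to a double bond, C6-C9 drops to a single bond, and N7-N2 goes from a double bond to the triple bond of the departing dinitrogen.

Where on the path would the transition state lie? The forecaster reasoned that the new triple bond should make the step strongly downhill. The forecaster concluded that a step with so large a driving force would have an early transition state.

How long would the two breaking bonds be at that point? With an early transition state, the two carbon-nitrogen bonds should be stretched only moderately. In the forecaster's view the chlorine and the dimethoxymethyl group would add only a mild stabilisation.

How high would the barrier be? The forecaster judged that loss of dinitrogen from this kind of ring should come easily, and it guessed a barrier on that footing.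

Now to the saddle point itself. The calculation locates one with a single imaginary frequency of 535i cm-1.

What do the two breaking bonds do on the way there? At the C4 end, the optimised structures have a C4-N2 distance of 1.51 Å at the reactant end of the path and then a C4-N2 distance of 1.89 Å at the transition state. The forecast of 2.12 Å for C4-N2 was 0.23 Å too long.

At the C1 end, the same two points of the path carry a C1-N7 distance of 1.50 Å at the reactant end of the path and then a C1-N7 distance of 1.81 Å at the transition state. The forecast of 2.18 Å for C1-N7 was 0.37 Å too long.

The next question needs a scale. By bond order is meant the Wiberg bond order in the IAO basis, by charge the IAO charge, at B3LYP-D3(BJ)/def2-SVP. How far have the bonds come at the saddle point? The breaking bonds stand at a bond order of 0.55 for C4-N2 at the transition state and a bond order of 0.60 for C1-N7. In the carbon frame the saddle point has a bond order of 1.30 for C4-C6, a bond order of 1.26 for C9-C1 and a bond order of 1.48 for C6-C9. The two nitrogens share a bond order of 2.37 for N7-N2. C4-N2 stands at 42% of its change in bond order, and C1-N7 stands at 38% of its change in bond order. On average the two breaking bonds stand at 40% of their change in bond order. The blind forecast that the transition state would be early does not hold: the transition state is central.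

How evenly do the two breaking bonds go? C4-N2 and C1-N7 are about equally far along at the transition state. The step has a synchronicity of 0.95 at the transition state, and along the path the bonds change in one stage. In the motion across the saddle point, of the stretching of the two breaking bonds in the imaginary mode, C4-N2 makes up 51%, and of the stretching of the two breaking bonds in the imaginary mode, C1-N7 makes up 49%.

What of the charges on the atoms of these bonds? For C4 the path has -0.20 e on C4 at the reactant end of the path and then -0.24 e on C4 at the transition state. For N7 it has -0.09 e on N7 at the reactant end of the path and then -0.06 e on N7 at the transition state.

That leaves the energy. What follows is electronic energy at ωB97M-V/def2-TZVP on geometries from B3LYP-D3(BJ)/def2-SVP in the gas phase wherever nothing else is named, with each barrier counted from the minimum at the reactant end of the path. Across the whole step the calculation has a reaction energy of -36.1 kcal/mol in electronic energy between the minima at the two ends of the path at ωB97M-V/def2-TZVP//B3LYP-D3(BJ)/def2-SVP in the gas phase.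

What of a medium around the molecule? Going from the gas phase to the SMD (solvation model based on density) continuum model of acetonitrile at B3LYP-D3(BJ)/def2-SVP, in electronic energy, raises the barrier, counted from the reactant at its lowest located minimum, by 2.4 kcal/mol. Going from the gas phase to the SMD (solvation model based on density) continuum model of toluene at B3LYP-D3(BJ)/def2-SVP, in electronic energy, raises the barrier, counted from the reactant at its lowest located minimum, by 1.4 kcal/mol.

How high is the barrier itself? On the geometries optimised at B3LYP-D3(BJ)/def2-SVP, the saddle point's and those of the minima on both sides, the barrier in electronic energy above the minimum at the reactant end of the path in the gas phase comes to 10.8 kcal/mol at B3LYP-D3(BJ)/def2-SVP, 12.6 kcal/mol at M06-2X/6-311+G(d,p), 15.2 kcal/mol at ωB97X-D/6-311+G(d,p), 15.2 kcal/mol at ωB97X-D/def2-TZVP and 13.9 kcal/mol at ωB97M-V/def2-TZVP. The blind forecast of 22.0 kcal/mol for the barrier in electronic energy above the minimum at the reactant end of the path at ωB97M-V/def2-TZVP//B3LYP-D3(BJ)/def2-SVP in the gas phase was 8.1 kcal/mol too high.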